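Let's begin with the bonds you have to make, and you can read them straight from the drawing: in `C/[CH:7]=[CH:5]\[CH:9]=[CH2:2].COC(=O)C[CH:4]=[O:6]>>COC(=O)C[C@H:4]1[CH2:2][CH:9]=[CH:5][C@@H:7](C)[O:6]1`, C2-C4 forms and C7-O6 forms. Which bond has to break? None outright. C4-O6 drops to a single bond, C2-C9 drops to a single bond, C5-C7 drops to a single bond, and C9-C5 rises to a double bond. The methyl group stands on C7, and the ester side chain stands on C4. The product carries a ring of six atoms, closed through O6.

As drawn, from left to right, this step is a hetero-Diels-Alder reaction of a diene with a heterodienophile.

The saddle point and the minima on both sides were optimised at B3LYP-D3(BJ)/def2-SVP, and the transition state is exo, with the reacting atoms in a ring of six atoms. Every other level you meet today is a single point on those geometries. So you have two open questions. How high is the barrier at each level? And how far does each number stand from the one at the geometry's own level?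

One convention before we start: unless the sentence names something else, read every energy as electronic energy at B3LYP-D3(BJ)/def2-SVP in the gas phase and every barrier as measured from the separated molecules. The optimised structures themselves come with a barrier of 20.6 kcal/mol at B3LYP-D3(BJ)/def2-SVP in the gas phase, in electronic energy, above the separated molecules.

Now take the other levels in turn, beginning with the one that keeps the basis set. That single point returns a barrier of 30.4 kcal/mol at B3LYP/def2-SVP//B3LYP-D3(BJ)/def2-SVP in the gas phase, in electronic energy, above the separated molecules. Two further single points share a functional and differ in basis set. The first gives a barrier of 23.6 kcal/mol at M06-2X/6-31G(d)//B3LYP-D3(BJ)/def2-SVP in the gas phase, in electronic energy, above the separated molecules. The second gives a barrier of 26.4 kcal/mol at M06-2X/6-311+G(d,p)//B3LYP-D3(BJ)/def2-SVP in the gas phase, in electronic energy, above the separated molecules. Two levels remain, and here you have a barrier of 23.6 kcal/mol at PBE0-D3(BJ)/def2-TZVP//B3LYP-D3(BJ)/def2-SVP in the gas phase, in electronic energy, above the separated molecules. The list closes with a barrier of 27.6 kcal/mol at ωB97M-V/def2-TZVP//B3LYP-D3(BJ)/def2-SVP in the gas phase, in electronic energy, above the separated molecules.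

What about the far end of the path? Keep the same order of levels. The geometry's own level has a reaction energy of -30.2 kcal/mol at B3LYP-D3(BJ)/def2-SVP in the gas phase, in electronic energy, between the separate, relaxed molecules of the two sides. Its partner with the same basis set has a reaction energy of -23.8 kcal/mol at B3LYP/def2-SVP//B3LYP-D3(BJ)/def2-SVP in the gas phase, in electronic energy, between the separate, relaxed molecules of the two sides. The shared pair comes next, with a reaction energy of -37.6 kcal/mol at M06-2X/6-31G(d)//B3LYP-D3(BJ)/def2-SVP in the gas phase, in electronic energy, between the separate, relaxed molecules of the two sides. Beside it stands a reaction energy of -32.9 kcal/mol at M06-2X/6-311+G(d,p)//B3LYP-D3(BJ)/def2-SVP in the gas phase, in electronic energy, between the separate, relaxed molecules of the two sides. Then you read a reaction energy of -33.4 kcal/mol at PBE0-D3(BJ)/def2-TZVP//B3LYP-D3(BJ)/def2-SVP in the gas phase, in electronic energy, between the separate, relaxed molecules of the two sides. The final entry is a reaction energy of -31.9 kcal/mol at ωB97M-V/def2-TZVP//B3LYP-D3(BJ)/def2-SVP in the gas phase, in electronic energy, between the separate, relaxed molecules of the two sides.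

Now set the barriers against the geometry's own level, one at a time. What does the dispersion term do here? At B3LYP-D3(BJ)/def2-SVP, in electronic energy, the D3(BJ) dispersion term lowers the barrier, counted from the separated molecules, by 9.8 kcal/mol. For the pair that shares a functional, from B3LYP-D3(BJ)/def2-SVP to M06-2X/6-31G(d)//B3LYP-D3(BJ)/def2-SVP the barrier, counted from the separated molecules, rises by 3.0 kcal/mol; both barriers are in electronic energy in the gas phase. With the other basis set, from B3LYP-D3(BJ)/def2-SVP to M06-2X/6-311+G(d,p)//B3LYP-D3(BJ)/def2-SVP the barrier, counted from the separated molecules, rises by 5.8 kcal/mol; both barriers are in electronic energy in the gas phase. Turning to the remaining two, from B3LYP-D3(BJ)/def2-SVP to PBE0-D3(BJ)/def2-TZVP//B3LYP-D3(BJ)/def2-SVP the barrier, counted from the separated molecules, rises by 3.0 kcal/mol; both barriers are in electronic energy in the gas phase. Finally, from B3LYP-D3(BJ)/def2-SVP to ωB97M-V/def2-TZVP//B3LYP-D3(BJ)/def2-SVP the barrier, counted from the separated molecules, rises by 7.0 kcal/mol; both barriers are in electronic energy in the gas phase.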